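`[H]/[N:8]=[NH+:5]\[CH-:7]C.N[CH:1]=O`

C7-C1 and N8-H1 have to be made and C1-H1 has to be broken: what does the step `[H]/[N:8]=[NH+:5]\[CH-:7]C.N[CH:1]=O>>C[CH:7]([C:1](N)=O)[NH:5][NH2:8]` do to its two molecules, and how high is its barrier? A class here gathers steps in which the same bonds change; in this step a carbon-carbon bond forms, a hydrogen-nitrogen bond forms, a carbon-hydrogen bond breaks and a nitrogen-nitrogen double bond becomes a single bond; its fellow members are steps that start from two molecules, from a public data set, recomputed here. The class takes in which changing bonds share an atom and leaves out all else in a structure; in size the members go up to 9 non-hydrogen atoms. One molecule is an open chain of C7, N5 and N8 with a methyl group on C7. C7 also bears a hydrogen and a formal negative charge, and a single bond joins it to N5. N5 bears a hydrogen and a formal positive charge, so the two formal charges stand on neighbouring atoms and the molecule is neutral overall. A double bond joins N5 to N8, and N8 closes the chain with one hydrogen of its own. The other molecule is formamide, in which C1 bears H1, a doubly bonded oxygen and an amino group. C7-C1 is the new carbon-carbon bond, H1 is lost from C1 and gained by N8 in the same step, and N5-N8 drops to a single bond. At the saddle point the reacting atoms C1, H1, N8, N5 and C7 form a ring of five atoms. The product is one molecule with no formal charges: C1 now bears C7 where H1 stood, and N8 bears two hydrogens, the former H1 among them. The two barriers are taken from the separated molecules; one level serves throughout, B3LYP-D3(BJ)/def2-SVP in the gas phase, for geometries and harmonic frequencies too; in this class two molecules meet at the saddle point. The zero-point energy is the vibrational energy left at absolute zero; the saddle point's share less the starting point's is added to the electronic barrier. This step has an electronic barrier of 24.0 kcal/mol; with zero-point energy it stands at 23.4 kcal/mol: a correction of -0.6 kcal/mol. Counted over 36 of the class's steps, the correction has a median of -1.1 kcal/mol; the middle four fifths reach from -2.0 kcal/mol to -0.4 kcal/mol; the step told here lies inside that range. A margin of 0.9 kcal/mol around the electronic barrier less 1.1 kcal/mol took in at least four in five of these steps: keep it for a further step. Checked on this step itself: 22.9 kcal/mol from the rule, 23.4 kcal/mol from the calculation, a distance of 0.5 kcal/mol, inside the margin.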